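Could you walk me through how these two molecules join, and how high the barrier is?

Let us begin with the frontier orbitals of the two molecules in this step, `CC[C:5]#[N+:6][CH2-:1].CC[C:7](C(F)F)=[O:8]>>CC[C:5]1=[N:6][CH2:1][O:8][C@:7]1(CC)C(F)F`: partner A is `[CH2-:1][N+:6]#[C:5]CC`, which bears C1, C5 and N6, and partner B is `CC[C:7](=[O:8])C(F)F`, which bears C7 and O8. The calculation places the HOMO of partner A at -5.3 eV at B3LYP-D3(BJ)/def2-SVP and the LUMO of partner A at -0.1 eV at B3LYP-D3(BJ)/def2-SVP. Across from them stand the HOMO of partner B at -7.5 eV at B3LYP-D3(BJ)/def2-SVP and the LUMO of partner B at -1.4 eV at B3LYP-D3(BJ)/def2-SVP. Which pairing of a filled orbital with an empty one lies closer? The gap from the HOMO of partner B to the LUMO of partner A at B3LYP-D3(BJ)/def2-SVP, 7.4 eV, is larger than the gap from the HOMO of partner A to the LUMO of partner B at B3LYP-D3(BJ)/def2-SVP, 3.9 eV.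

Now read the drawing.

The step drawn here, read from left to right, is a 1,3-dipolar cycloaddition of a nitrile ylide to a carbonyl group.

In partner A, N6 carries the methylene carbon C1 at one end and C5 at the other, and C5 bears an ethyl group. In partner B, the carbonyl carbon C7 bears an ethyl group and a difluoromethyl group. Two bonds form: C5-C7 joins the two carbons, and C1-O8 closes the ring. C7-O8 drops to a single bond, and C5-N6 drops from a triple to a double bond. The product is a five-membered ring. What remains open is what the structure at the top of the climb looks like, which way charge moves on the way there, and how high that climb is.

The optimised saddle point, with a single imaginary frequency of 170i cm-1, has lengths of 2.14 Å for C5-C7 and 2.50 Å for C1-O8 at the transition state. For what comes next, by bond order is meant the Wiberg bond order in the IAO basis, by charge the IAO charge, at B3LYP-D3(BJ)/def2-SVP. How far has each new bond come at this point? The calculation finds C5-C7 with a bond order of 0.34 at the transition state and C1-O8 with a bond order of 0.15. Among the bonds already in place, the same structure has C7-O8 with a bond order of 1.59 and C1-N6 with a bond order of 1.60. On average the two forming bonds stand at 21% of their change in bond order, and this is an early transition state.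

Which partner gives electrons? Partner A has given up 0.31 e of charge at the transition state, and partner B has taken up 0.31 e of charge at the transition state.

Now the energies: energies are given in electronic energy at ωB97M-V/def2-TZVP//B3LYP-D3(BJ)/def2-SVP in the gas phase, unless something else is named, and a barrier is counted from the complex of the two partners. How high is the climb? The calculation gives a barrier in electronic energy above the complex of the two partners at ωB97M-V/def2-TZVP//B3LYP-D3(BJ)/def2-SVP in the gas phase that comes to 1.3 kcal/mol. And where does the step end? In the calculation it ends with a -58.9 kcal/mol reaction energy in electronic energy between the minima at the two ends of the path at ωB97M-V/def2-TZVP//B3LYP-D3(BJ)/def2-SVP in the gas phase.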